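Look at the two molecules as drawn. The diene `[CH2:3]=[C:6](C)/[CH:4]=[CH:5]/Cl` has a methyl group on C6 and a chlorine on C5, while C3 is a bare methylene end. The partner `N#C/[CH:2]=[CH:1]/Cl` has a cyano group on C2 and a chlorine on C1. Which bonds must be made? C3-C2 forms and C5-C1 forms, and the product `C[C:6]1=[CH:4][C@H:5](Cl)[C@H:1](Cl)[C@@H:2](C#N)[CH2:3]1` is a six-membered ring with the two chlorine-bearing carbons as neighbours. C6-C4 rises to a double bond, whereas C3-C6, C4-C5 and C2-C1 each drop to a single bond. The reacting atoms make a ring of six at the transition state, and its shape is exo.

How high would you put the climb with no computer at hand? The forecaster reasoned that the cyano group should be the main help to the dienophile. It thought that the methyl group would add only a slight push to the diene. The forecaster argued that this orientation would get weaker help from orbital matching, and that bringing two chlorines side by side would cost some repulsion. For the reaction energy, the forecaster reasoned that trading two pi bonds for two sigma bonds should release plenty of energy, and it thought that lost conjugation and neighbouring chlorines would trim the release.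

Before any value, fix the convention: energies are given in electronic energy at ωB97M-V/def2-TZVP//B3LYP-D3(BJ)/def2-SVP in the gas phase, unless something else is named, and a barrier is counted from the separated molecules. For this saddle point the calculation finds a 20.6 kcal/mol barrier in electronic energy above the separated molecules at ωB97M-V/def2-TZVP//B3LYP-D3(BJ)/def2-SVP in the gas phase. The blind forecast of 24.0 kcal/mol for the barrier in electronic energy above the separated molecules at ωB97M-V/def2-TZVP//B3LYP-D3(BJ)/def2-SVP in the gas phase came out 3.4 kcal/mol too high. Now the energy of the whole step. The blind forecast of -36.0 kcal/mol for the reaction energy in electronic energy between the separate, relaxed molecules of the two sides at ωB97M-V/def2-TZVP//B3LYP-D3(BJ)/def2-SVP in the gas phase came out 11.7 kcal/mol too high.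

What happens as you change the kind of energy? To begin, going from electronic energy to electronic energy with zero-point energy at B3LYP-D3(BJ)/def2-SVP in the gas phase raises the barrier, counted from the separated molecules, by 1.3 kcal/mol. One kind further, going from electronic energy to enthalpy at B3LYP-D3(BJ)/def2-SVP in the gas phase moves the barrier, counted from the separated molecules, by 0.7 kcal/mol, which counts as about the same. The free energy of activation is the gap in free energy between the saddle point and its starting point, with thermal and entropic terms included. With the low modes treated you get a 35.5 kcal/mol barrier in free energy (low modes after Grimme, 1 atm) above the separated molecules at ωB97M-V/def2-TZVP//B3LYP-D3(BJ)/def2-SVP in the gas phase. At the other standard state it is a 33.6 kcal/mol barrier in free energy (low modes after Grimme, 1 M) above the separated molecules at ωB97M-V/def2-TZVP//B3LYP-D3(BJ)/def2-SVP in the gas phase.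

And what do other levels say? Computed side by side, on the geometries optimised at B3LYP-D3(BJ)/def2-SVP, the saddle point's and those of the minima on both sides, the barrier in electronic energy above the separated molecules in the gas phase comes to 14.0 kcal/mol at B3LYP-D3(BJ)/def2-SVP, 17.9 kcal/mol at B3LYP-D3(BJ)/def2-TZVP, 19.1 kcal/mol at ωB97X-D/def2-SVP, 23.0 kcal/mol at ωB97X-D/def2-TZVP and 20.6 kcal/mol at ωB97M-V/def2-TZVP.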